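The question is which bonds change in `C[C:5]1=[CH:7][CH:4]=[C:12](C(F)(F)F)[CH2:8][CH2:3]1.N#C/[CH:13]=[CH:10]\C#N>>C[c:5]1[cH:7][cH:4][c:12](C(F)(F)F)[cH:8][cH:3]1.N#C[CH2:13][CH2:10]C#N`, how far and which way the barrier of this step is corrected, and what margin to keep on a further step of its class. In the six-membered ring of `C[C:5]1=[CH:7][CH:4]=[C:12](C(F)(F)F)[CH2:8][CH2:3]1`, the carbons that give up hydrogen are C8 and C3, two adjacent methylene groups joined by the single bond C8-C3. C8 carries H8 and stands next to C12, the ring carbon that bears the trifluoromethyl group. C3 carries H3 and stands next to C5, the ring carbon that bears the methyl group. The remaining ring atoms form a diene with the double bonds C5-C7 and C4-C12, linked by the single bond C7-C4. In `N#C/[CH:13]=[CH:10]\C#N`, C13 and C10 share a double bond, each bears one hydrogen and one cyano group, and the two cyano groups stand cis.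

The step drawn here, read from left to right, is a transfer of two hydrogens from a dihydroarene to an alkene, drawn as one step.

H8 passes from C8 to C13: H8-C8 breaks and H8-C13 forms. H3 passes from C3 to C10: C3-H3 breaks and H3-C10 forms. C13-C10 drops to a single bond. In the ring, C8-C3, C8-C12, C3-C5 and C7-C4 gain double-bond character, while C5-C7 and C4-C12 lose double-bond character. New in `C[c:5]1[cH:7][cH:4][c:12](C(F)(F)F)[cH:8][cH:3]1` is the benzene ring, in which C8 and C3 each bear one hydrogen. In `N#C[CH2:13][CH2:10]C#N`, C13 and C10 each bear two hydrogens and one cyano group.

Both barriers start from the separated molecules; B3LYP-D3(BJ)/def2-SVP, gas phase, is the level of geometries, harmonic frequencies and energies alike; in this class two molecules meet at the saddle point. To the electronic barrier is added the change in zero-point energy, the energy that a molecule's vibrations keep even at absolute zero. The correction of -3.5 kcal/mol carries this step's electronic barrier, 19.4 kcal/mol, to the barrier with zero-point energy, 15.9 kcal/mol. Counted over 50 of the class's steps, the correction has a median of -3.1 kcal/mol; the middle four fifths reach from -3.6 kcal/mol to -2.4 kcal/mol; the step told here lies inside that range. Take 3.1 kcal/mol off a further step's electronic barrier to estimate its barrier with zero-point energy; of the class's counted steps at least four in five lay within the margin, 0.7 kcal/mol. Checked on this step itself: 16.3 kcal/mol from the rule, 15.9 kcal/mol from the calculation, a distance of 0.4 kcal/mol, inside the margin. On the same geometries the more reliable ωB97M-V/def2-TZVP gives this step an electronic barrier of 30.4 kcal/mol.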